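Exam question: for the step `COC(=O)CC[C@H:4]([CH2:9]C)[O:3][C:1](SC)=[S:5]>>COC(=O)CC/[CH:4]=[CH:9]/C.CS[C:1](=[O:3])[SH:5]`, which bonds are made and lost, and what does the calculation say of its reaction energy? As drawn, from left to right, this step is a Chugaev elimination.

The reactant `C[CH2:9][C@@H:4](CCC(=O)OC)[O:3][C:1](=[S:5])SC` is a thiocarbonyl ester of a secondary alcohol: O3 stands on the stereocentre C4, and C1 carries the thione sulfur S5 and a methylthio group. C9, next to C4, is the methylene carbon of an ethyl group, and H9 is one of its two hydrogens. C4 also bears a chain of two methylene groups that ends in a methyl ester.

Two molecules stand on the product side. One of them, `C/[CH:9]=[CH:4]/CCC(=O)OC`, is the methyl ester of an unsaturated six-carbon acid, with C4 and C9 as its alkene carbons, drawn as the trans alkene. The other, `CS[C:1](=[O:3])[SH:5]`, is the methyl monoester of dithiocarbonic acid, with the former H9 on S5 and with O3 as its carbonyl oxygen.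

New on the product side is the S5-H9 bond. The C9-H9 bond and the C4-O3 bond are gone. C4-C9 rises to a double bond. O3-C1 rises to a double bond, and C1-S5 drops to a single bond. The atoms C4, O3, C1, S5, H9 and C9 make up a ring of six atoms at the transition state.

Everything here is at B3LYP-D3(BJ)/def2-SVP in the gas phase, the geometries and harmonic frequencies too; both reaction energies are taken between the separate, relaxed molecules of the two sides, the reactant side's energy being taken off the product side's; in this class one molecule becomes two. A correction of -5.3 kcal/mol leads from this step's reaction energy of 18.0 kcal/mol in electronic energy to 12.7 kcal/mol with zero-point energy. The correction is a change in zero-point energy, the energy that every vibration keeps even at absolute zero: where one molecule splits, some of its vibrations turn into translation and rotation of the two parts, which takes from the product side's zero-point energy. Across all classes, over 8,144 computed steps in which one molecule becomes two (none larger than 24 non-hydrogen atoms), -3.8 kcal/mol is the median correction, and from -5.0 kcal/mol to -2.4 kcal/mol lie four in five; without a class to go by, the estimate is the electronic reaction energy less 3.8 kcal/mol, give or take 1.4 kcal/mol. In this class by itself 152 steps are counted: a median correction of -5.0 kcal/mol, with four in five from -5.5 kcal/mol to -4.5 kcal/mol; the step told here stands inside that range. Knowing the class sharpens the estimate: take 5.0 kcal/mol off the electronic reaction energy of a further step to reach the one with zero-point energy, margin 0.5 kcal/mol (how far that range reaches from its median); the margins told here describe the correction's spread, not the reaction energy's accuracy. This step by the coarser rule: 14.2 kcal/mol, against 12.7 kcal/mol from the calculation, a gap of 1.5 kcal/mol, outside that rule's margin of 1.4 kcal/mol. Worked with the class's median, 18.0 kcal/mol less 5.0 kcal/mol comes to 13.0 kcal/mol, 0.3 kcal/mol from the computed 12.7 kcal/mol, inside the class's margin of 0.5 kcal/mol; here the class's rule comes nearer.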